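Take the reaction as drawn, `O=[C:6]=[C:5](Br)Br.C[C:3]#[CH:1]>>C[C:3]1=[CH:1][C:5](Br)(Br)[C:6]1=O`, and read off which groups sit on or next to the reacting atoms. The step drawn here, read from left to right, is a [2+2] cycloaddition of a ketene with an alkyne to a cyclobutenone. What do you find on the ketene? This molecule is dibromoketene: C5 carries two bromine atoms and a double bond to C6, and C6 carries a double bond to oxygen and no other substituent. And on the alkyne? This one is propyne: C3 carries a methyl group, C1 carries one hydrogen atom, and a triple bond joins them. You can see that the two ends of the alkyne differ, and so do the two carbons of the ketene. Which end meets which carbon? The labels tell you. C1, the carbon with the hydrogen atom, is joined to C5, the carbon with the two bromine atoms, in the new bond C5-C1. C3, the carbon with the methyl group, is joined to C6, the carbon with the oxygen, in the new bond C6-C3. Two bonds form, then, and no atom leaves. What happens to the multiple bonds between these atoms? C5-C6 drops to a single bond, and C3-C1 drops from a triple to a double bond. What is new in the product? It has a four-membered ring of C3, C1, C5 and C6, in which C5 bears both bromine atoms, C6 bears the ketone oxygen, and the ring double bond joins C3, with its methyl group, to C1, with its hydrogen atom. On geometries from B3LYP-D3(BJ)/def2-SVP throughout: electronic energies in the gas phase, with barriers from the separated molecules. This step's barrier reads 23.8 kcal/mol at M06-2X/def2-TZVP and 23.1 kcal/mol at ωB97M-V/def2-TZVP, a move by -0.7 kcal/mol. Of its class 65 steps are computed alike: for them that move has a median of -0.9 kcal/mol, and eight of ten lie between -1.5 kcal/mol and 0.0 kcal/mol: this step lies inside that span. In eight of ten or more of these steps the class's median, added to the barrier at M06-2X/def2-TZVP, gave the barrier at ωB97M-V/def2-TZVP to within 0.9 kcal/mol: on a next step of the class computed alike allow for that much. For this step the sum is 22.9 kcal/mol and the barrier at ωB97M-V/def2-TZVP 23.1 kcal/mol: 0.2 kcal/mol apart, within the allowance; with nothing added the two barriers lie 0.7 kcal/mol apart; this step is itself among the 65 steps counted.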